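Bonds to make and break in `CC[S:5]([CH2:8][CH3:4])=[N:1]C(=O)C1CC1>>[CH2:4]=[CH2:8].CC[S:5][NH:1]C(=O)C1CC1`: H4-N1 is made, H4-C4 and C8-S5 are broken.

As drawn, from left to right, this step is a syn elimination of a sulfilimine over five centres, the nitrogen taking the beta hydrogen, giving an alkene and a sulfenamide.

Left side, one molecule. S5 carries two ethyl groups and a doubly drawn bond to N1, and every species in the scheme is drawn with no formal charge. One ethyl group is the reacting one: C8 is its methylene carbon, bonded to S5, and C4 is its methyl carbon, which holds H4. N1 carries an acyl group. That acyl group is a cyclopropanecarbonyl, with a three-membered carbon ring on the carbonyl carbon. Read along the chain, the five centres are N1, S5, C8, C4 and H4.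

Right side, two molecules. One is ethene, built from C4 and C8 and their remaining hydrogens, and C4-C8 rises to a double bond. The other is the sulfenamide. In it, S5 has one carbon substituent, the other ethyl group, and the sulfur-nitrogen bond is drawn single. H4 passes from C4 to N1, and the new N-H bond puts N1 between S5, the carbonyl carbon and H4. C8 has lost S5 as a partner.

Both levels are run on one set of geometries, from B3LYP-D3(BJ)/def2-SVP; the energies are electronic, in the gas phase; by reaction energy is meant the difference between the separate, relaxed molecules of the two sides.

From B3LYP-D3(BJ)/def2-SVP to B3LYP-D3(BJ)/def2-TZVP this step's reaction energy goes from -1.2 kcal/mol to 1.7 kcal/mol, a shift of +2.9 kcal/mol; the reaction energy's sign turns between the two levels.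

Over 95 counted steps of this class, the median shift is +3.6 kcal/mol, with eight of ten between +2.5 kcal/mol and +4.8 kcal/mol; this step, one of those counted, lies inside that span.

On a further step of the class, the class's rule gives that step's reaction energy at B3LYP-D3(BJ)/def2-TZVP as the one at B3LYP-D3(BJ)/def2-SVP plus 3.6 kcal/mol, with a margin of 1.2 kcal/mol, as far as that span reaches from the median; that margin is on the change of level alone.

Applied to this step, the rule turns -1.2 kcal/mol into 2.4 kcal/mol (plus 3.6 kcal/mol); at B3LYP-D3(BJ)/def2-TZVP the calculation gives 1.7 kcal/mol, 0.7 kcal/mol away, inside the margin; taken over unchanged, the value at B3LYP-D3(BJ)/def2-SVP would lie 2.9 kcal/mol from the one at B3LYP-D3(BJ)/def2-TZVP.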